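Start with what the forecaster could see, and what it could not. It saw the two drawn structures, `C[C:5]1(C)[O:6][N:7]1C=O` and `C[C:5](C)=[N+:7](C=O)[O-:6]`, the list of bonds that change, and the question. It saw no energy, no length, no charge.

What do the drawings tell you on their own? The reactant holds a three-membered ring made of C5, O6 and N7. C5 carries two methyl groups, and N7 carries a formyl group. On the way to the open-chain product, C5-O6 breaks. C5-N7 rises to a double bond. In the product N7 bears a formal positive charge and O6 a formal negative one.

Now the reasoning. The forecaster pictured the two separating ends taking on charge as the ring opens, with C5 expected to turn cation-like and O6 alkoxide-like. It reasoned that the two methyl groups on C5 would support the positive character there and should bring the barrier down. The forecaster argued that the formyl group would pull the lone pair of N7 away from the new double bond, and that this should push the barrier up again. From these two opposing effects the forecaster inferred its value for the barrier. On geometry, the forecaster thought that the charges would be only moderately stabilised, so that the transition state should lie midway along the path. It expected the breaking bond to be stretched accordingly.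

Turn to the optimised structures. How long is the breaking bond? The ring starts with C5-O6 at 1.42 Å at the reactant end of the path, and the saddle point has C5-O6 at 2.00 Å at the transition state, with a single imaginary frequency of 538i cm-1. On that length, the blind forecast of 2.02 Å for C5-O6 at the transition state came out 0.02 Å too long, which counts as a hit.

How high is the climb? You need a convention before any energy: energies are given in electronic energy at M06-2X/def2-TZVP//B3LYP-D3(BJ)/def2-SVP in the gas phase, unless something else is named, and a barrier is counted from the minimum at the reactant end of the path. The ring opening then has a barrier in electronic energy above the minimum at the reactant end of the path at M06-2X/def2-TZVP//B3LYP-D3(BJ)/def2-SVP in the gas phase that comes to 39.3 kcal/mol. The blind forecast of 32.0 kcal/mol for the barrier in electronic energy above the minimum at the reactant end of the path at M06-2X/def2-TZVP//B3LYP-D3(BJ)/def2-SVP in the gas phase came out 7.3 kcal/mol too low. Between the two ends, the calculation finds a reaction energy in electronic energy between the minima at the two ends of the path at M06-2X/def2-TZVP//B3LYP-D3(BJ)/def2-SVP in the gas phase that comes to 1.2 kcal/mol.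

How far along are the bonds at the saddle point? A word on definitions: the bond orders are of Wiberg's kind, in the IAO basis and the charges are IAO charges, at B3LYP-D3(BJ)/def2-SVP. The saddle point shows C5-O6 with a bond order of 0.46 at the transition state and C5-N7 with a bond order of 1.19. Counted as progress, C5-O6 stands at 77% of its change in bond order, and along the path the bonds change in one stage. As for where the saddle point sits on the path, the blind forecast that the transition state would be central does not hold: the transition state is late.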